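Let us start with what the forecaster could see and what it could not. It saw the drawn structures, the list of bonds that change, the method and the medium; it saw no energy, no length and no bond order. On the board, partner A is `CC[C:7]#[N+:1][O-:8]`, which bears N1, C7 and O8, and partner B is `[CH2:4]=[C:6](SC)C(=O)OC`, which bears C4 and C6. The labelled reaction is `CC[C:7]#[N+:1][O-:8].COC(=O)[C:6](SC)=[CH2:4]>>CC[C:7]1=[N:1][O:8][CH2:4][C@@:6]1(SC)C(=O)OC`. Reading only the drawing, C7-C6 forms and O8-C4 forms, and the product `CC[C:7]1=[N:1][O:8][CH2:4][C@@:6]1(SC)C(=O)OC` holds a ring of five atoms. C6 carries both the ester group and the methylthio group, while C4 is the methylene end of the alkene.

Now the reasoning from the structures. The forecaster pictured both new bonds closing in a single event between two separate molecules. It reasoned that bringing two molecules together should cost entropy, so the free energy barrier would stand above what the electronic part alone suggests. The forecaster thought that building a fully substituted carbon at C6 should push the barrier up somewhat. It expected C7-C6 to be the reluctant bond and to stay the longer of the two at the saddle point. The forecaster argued that the ester group pulls electron density away, so the oxygen end of the dipole should find C4 readily and that contact should be the shorter one. It also expected both distances to remain long at the saddle point, with the ring only beginning to assemble, and so the transition state should sit on the reactant side of the path.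

We turn to the geometry. At the carbon-carbon contact, the optimised saddle point has C7-C6 measuring 2.25 Å at the transition state, and the forecast of 2.30 Å for C7-C6 is 0.05 Å longer than the calculated value and counts as a hit. For scale, the same pair of atoms ends as C7-C6 measuring 1.53 Å at the product end of the path. Then the oxygen end: we find O8-C4 measuring 2.08 Å at the transition state. The forecast of 2.22 Å for O8-C4 is 0.14 Å longer than the calculated value and counts as a hit. The finished ring shows O8-C4 measuring 1.44 Å at the product end of the path.

Lengths are one ruler; bond orders are another, and we need a convention for them: charges are IAO charges and bond orders are Wiberg bond orders in the IAO basis, at B3LYP-D3(BJ)/def2-SVP. On that ruler, C7-C6 stands at 29% of its change in bond order at the transition state, and O8-C4 stands at 36% of its change in bond order. In the calculation, the two forming bonds have made 32% of their change in bond order on average. As to where the saddle point sits on the path, the blind forecast that the transition state would be early holds: this is an early transition state.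

What remains is the height of the climb. Before we write any energy on the board, the convention: energies are given in free energy (harmonic, 1 M) at ωB97M-V/def2-TZVP//B3LYP-D3(BJ)/def2-SVP in the gas phase, unless something else is named, and a barrier is counted from the separated molecules. It helps us to see how the electronic part is put together, and here the 20.7 kcal/mol of electronic energy to distort partner A, the 6.8 kcal/mol of electronic energy to distort partner B and the electronic interaction energy of -23.3 kcal/mol between them add up to the barrier of 4.2 kcal/mol in electronic energy above the separated molecules at B3LYP-D3(BJ)/def2-SVP in the gas phase. With the thermal terms included, the computed result is a barrier in free energy (harmonic, 1 M) above the separated molecules at ωB97M-V/def2-TZVP//B3LYP-D3(BJ)/def2-SVP in the gas phase that comes to 21.1 kcal/mol. Set beside that number, the blind forecast of 25.0 kcal/mol for the barrier in free energy (harmonic, 1 M) above the separated molecules at ωB97M-V/def2-TZVP//B3LYP-D3(BJ)/def2-SVP in the gas phase lies 3.9 kcal/mol over the calculated value.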